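`C[C:3](=O)/[C:8](N)=[C:7](/C)[OH:4]`

A: Start with the bonds. C3-O4 forms, while C8-C3 breaks and C7-O4 breaks. The bond C8-C7, drawn double in the reactant, is drawn triple in one of the products.
B: Show me the molecule.
A: The reactant is `C[C:3](=O)/[C:8](N)=[C:7](/C)[OH:4]`. C3 is the carbonyl carbon of the acetyl group on C8. C8 also bears the amino group. C7 bears a methyl group and the hydroxyl oxygen O4.
B: So the hydroxyl group passes from C7 to the acetyl carbon, and the acetyl group leaves C8. What comes out?
A: Two molecules: `C[C:7]#[C:8]N` and `C[C:3](=O)[OH:4]`. The whole step is `C[C:3](=O)/[C:8](N)=[C:7](/C)[OH:4]>>C[C:7]#[C:8]N.C[C:3](=O)[OH:4]`.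
B: And the shape at the saddle point?
A: There the reacting atoms C3, O4, C7 and C8 form a ring of four atoms.
B: Where were the geometries found?
A: The saddle point and the minima on both sides were optimised at B3LYP-D3(BJ)/def2-SVP in the gas phase. Every other level is a single point on those geometries.
B: Then what is open is this. How high is the barrier, and how does the number differ from level to level? State your convention.
A: A convention for what comes next: unless something else is named, an energy here is an electronic energy at B3LYP-D3(BJ)/def2-SVP in the gas phase, and a barrier is counted from the minimum at the reactant end of the path.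
B: Begin with the dispersion term. What does it do here?
A: For this saddle point, at B3LYP-D3(BJ)/def2-SVP, in electronic energy, the D3(BJ) dispersion term moves the barrier, counted from the minimum at the reactant end of the path, by 0.4 kcal/mol, which counts as about the same.
B: Next, the single points with the other basis set. What of the one named after Minnesota?
A: Here, in electronic energy in the gas phase, the change from B3LYP-D3(BJ)/def2-SVP to M06-2X/def2-TZVP//B3LYP-D3(BJ)/def2-SVP raises the barrier, counted from the minimum at the reactant end of the path, by 1.3 kcal/mol.
B: And the remaining level?
A: For that one, in electronic energy in the gas phase, the change from B3LYP-D3(BJ)/def2-SVP to ωB97M-V/def2-TZVP//B3LYP-D3(BJ)/def2-SVP lowers the barrier, counted from the minimum at the reactant end of the path, by 1.2 kcal/mol.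
B: Now the barriers themselves, side by side.
A: As computed, on the geometries optimised at B3LYP-D3(BJ)/def2-SVP, the saddle point's and those of the minima on both sides, the barrier in electronic energy above the minimum at the reactant end of the path in the gas phase comes to 75.0 kcal/mol at B3LYP-D3(BJ)/def2-SVP, 74.6 kcal/mol at B3LYP/def2-SVP, 76.3 kcal/mol at M06-2X/def2-TZVP and 73.8 kcal/mol at ωB97M-V/def2-TZVP.
B: The reaction energies belong apart. What separates the two ends of the path at the level of the geometries?
A: The calculation gives a reaction energy of 21.2 kcal/mol in electronic energy between the minima at the two ends of the path at B3LYP-D3(BJ)/def2-SVP in the gas phase.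
B: And with the dispersion term left out?
A: That single point yields a reaction energy of 19.5 kcal/mol in electronic energy between the minima at the two ends of the path at B3LYP/def2-SVP//B3LYP-D3(BJ)/def2-SVP in the gas phase.
B: Then the other two, in the same order.
A: One has a reaction energy of 15.8 kcal/mol in electronic energy between the minima at the two ends of the path at M06-2X/def2-TZVP//B3LYP-D3(BJ)/def2-SVP in the gas phase.
B: And the other?
A: It comes with a reaction energy of 17.9 kcal/mol in electronic energy between the minima at the two ends of the path at ωB97M-V/def2-TZVP//B3LYP-D3(BJ)/def2-SVP in the gas phase.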